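`Fc1c(F)c(F)c(/[CH:2]=[CH:7]/[O:6][CH2:4][CH:1]=[CH2:9])c(F)c1F`

The case turns on what stands at the two ends of the reacting chain. C2 carries a hydrogen and a benzene ring with five fluorine atoms, and it is joined by a double bond to C7. C7 carries O6, and O6 is bound to the methylene carbon C4 of an allyl group whose terminal methylene carbon is C9. The reaction as drawn is `Fc1c(F)c(F)c(/[CH:2]=[CH:7]/[O:6][CH2:4][CH:1]=[CH2:9])c(F)c1F>>Fc1c(F)c(F)c([C@@H:2]([CH2:9][CH:1]=[CH2:4])[CH:7]=[O:6])c(F)c1F`. As drawn, from left to right, this step is a Claisen-type [3,3]-sigmatropic rearrangement of an allyl vinyl or allyl aryl ether, sulfide or amine. Between the two structures the new bond C2-C9 forms and O6-C4 breaks. C7-O6 rises to a double bond, C4-C1 rises to a double bond, C2-C7 drops to a single bond, and C1-C9 drops to a single bond. In the product C2 bears the fluorinated ring, a hydrogen, the aldehyde carbon C7 and C9.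

The saddle point of this step and the minima on both sides were optimised at B3LYP-D3(BJ)/def2-SVP, and every other level discussed in this case is a single point on those geometries. At that saddle point the reacting atoms form a ring of six atoms, in a boat shape. What does a change of level do to the barrier of this one saddle point? How high is the barrier at each level, and what becomes of the reaction energy between the same two minima?

The setting, unless another is named: electronic energy, B3LYP-D3(BJ)/def2-SVP, the gas phase, with a barrier measured from the reactant at its lowest located minimum. Take the shifts one at a time. The first single point keeps the basis set of the geometry's own level: going from B3LYP-D3(BJ)/def2-SVP to PBE0-D3(BJ)/def2-SVP//B3LYP-D3(BJ)/def2-SVP, in electronic energy in the gas phase, raises the barrier, counted from the reactant at its lowest located minimum, by 3.7 kcal/mol. A second basis set enters with that same functional: going from B3LYP-D3(BJ)/def2-SVP to PBE0-D3(BJ)/def2-TZVP//B3LYP-D3(BJ)/def2-SVP, in electronic energy in the gas phase, raises the barrier, counted from the reactant at its lowest located minimum, by 1.9 kcal/mol. Two further functionals complete the series, each with its own basis set. For the first of them, going from B3LYP-D3(BJ)/def2-SVP to M06-2X/6-31G(d)//B3LYP-D3(BJ)/def2-SVP, in electronic energy in the gas phase, raises the barrier, counted from the reactant at its lowest located minimum, by 7.8 kcal/mol. For the second, going from B3LYP-D3(BJ)/def2-SVP to ωB97M-V/def2-TZVP//B3LYP-D3(BJ)/def2-SVP, in electronic energy in the gas phase, raises the barrier, counted from the reactant at its lowest located minimum, by 5.8 kcal/mol.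

The barriers themselves come in the same order. The starting point is a 31.3 kcal/mol barrier in electronic energy above the reactant at its lowest located minimum at B3LYP-D3(BJ)/def2-SVP in the gas phase. The first single point assigns this saddle point a 35.0 kcal/mol barrier in electronic energy above the reactant at its lowest located minimum at PBE0-D3(BJ)/def2-SVP//B3LYP-D3(BJ)/def2-SVP in the gas phase. Its companion with the other basis set gives a 33.2 kcal/mol barrier in electronic energy above the reactant at its lowest located minimum at PBE0-D3(BJ)/def2-TZVP//B3LYP-D3(BJ)/def2-SVP in the gas phase. Next stands a 39.1 kcal/mol barrier in electronic energy above the reactant at its lowest located minimum at M06-2X/6-31G(d)//B3LYP-D3(BJ)/def2-SVP in the gas phase. The series closes with a 37.1 kcal/mol barrier in electronic energy above the reactant at its lowest located minimum at ωB97M-V/def2-TZVP//B3LYP-D3(BJ)/def2-SVP in the gas phase.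

Now the reaction energy, again in that order. The geometry's own level supplies a -12.2 kcal/mol reaction energy in electronic energy between the reactant and the product, each at its lowest located minimum at B3LYP-D3(BJ)/def2-SVP in the gas phase. The first single point supplies a -13.3 kcal/mol reaction energy in electronic energy between the reactant and the product, each at its lowest located minimum at PBE0-D3(BJ)/def2-SVP//B3LYP-D3(BJ)/def2-SVP in the gas phase, and its companion a -12.7 kcal/mol reaction energy in electronic energy between the reactant and the product, each at its lowest located minimum at PBE0-D3(BJ)/def2-TZVP//B3LYP-D3(BJ)/def2-SVP in the gas phase. The remaining two supply a -12.3 kcal/mol reaction energy in electronic energy between the reactant and the product, each at its lowest located minimum at M06-2X/6-31G(d)//B3LYP-D3(BJ)/def2-SVP in the gas phase and a -15.1 kcal/mol reaction energy in electronic energy between the reactant and the product, each at its lowest located minimum at ωB97M-V/def2-TZVP//B3LYP-D3(BJ)/def2-SVP in the gas phase.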